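`COC(=O)[C@@H]1C[C@@H:1]2[CH:6]=[N:4][C@@:7]1(C)[N:8]=[N:2]2`

Two bonds have to break, C7-N8 and N2-C1, and the structures as drawn call for no new connection between atoms. All other changes are changes of order between atoms already joined in the reactant, `COC(=O)[C@@H]1C[C@@H:1]2[CH:6]=[N:4][C@@:7]1(C)[N:8]=[N:2]2`. N8-N2, a double bond in the bicycle, becomes the triple bond of dinitrogen. C7-N4 rises to a double bond. C1-C6 rises to a double bond. C6-N4 drops to a single bond. What stays behind is a ring of six atoms: C1, C6, N4 and C7, closed by the carbon that bears the ester group and by a methylene group, with the methyl group still on C7. As drawn, from left to right, this step is a retro-Diels-Alder loss of dinitrogen from the bicyclic adduct of an azine and an alkene.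

The saddle point of this step and the minima on both sides were optimised at B3LYP-D3(BJ)/def2-SVP, and every other level used here is a single point on those geometries. The level is B3LYP-D3(BJ)/def2-SVP in the gas phase and the energies are given in electronic energy, unless something else is named; a barrier is counted from the reactant at its lowest located minimum. Two questions are open. How far does the barrier shift on going from the level of the geometry to each of the other two levels? And how high is the barrier at each of them?

For the first of the other two levels, the shift is plain: set against B3LYP-D3(BJ)/def2-SVP, PBE0-D3(BJ)/def2-TZVP//B3LYP-D3(BJ)/def2-SVP raises the barrier, counted from the reactant at its lowest located minimum, by 2.6 kcal/mol, both in electronic energy in the gas phase. For the second, set against B3LYP-D3(BJ)/def2-SVP, ωB97X-D/def2-SVP//B3LYP-D3(BJ)/def2-SVP raises the barrier, counted from the reactant at its lowest located minimum, by 4.9 kcal/mol, both in electronic energy in the gas phase. The barriers themselves stand in the same order of levels: in the calculation, the barrier in electronic energy above the reactant at its lowest located minimum in the gas phase, always with the saddle point and the minima on both sides as optimised at B3LYP-D3(BJ)/def2-SVP, comes to 7.2 kcal/mol at B3LYP-D3(BJ)/def2-SVP, 9.8 kcal/mol at PBE0-D3(BJ)/def2-TZVP and 12.0 kcal/mol at ωB97X-D/def2-SVP.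

One further question concerns the two ends of the step, the bicycle on one side and the ring with dinitrogen on the other. How much energy separates them? The level of the geometry gives a reaction energy of -31.6 kcal/mol in electronic energy between the separate, relaxed molecules of the two sides at B3LYP-D3(BJ)/def2-SVP in the gas phase. Next comes a reaction energy of -27.9 kcal/mol in electronic energy between the separate, relaxed molecules of the two sides at PBE0-D3(BJ)/def2-TZVP//B3LYP-D3(BJ)/def2-SVP in the gas phase. Then comes a reaction energy of -30.0 kcal/mol in electronic energy between the separate, relaxed molecules of the two sides at ωB97X-D/def2-SVP//B3LYP-D3(BJ)/def2-SVP in the gas phase.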